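The forecaster could see the structures, the bonds that change, the level and the medium; it could see no number of the calculation. The step as drawn is `CS[C@@H]1C[C@:4]2(c3ccccc3)[N:8]=[CH:2][C@H:3]1[N:6]=[N:1]2>>CS[C@@H]1C[C:4](c2ccccc2)=[N:8][CH:2]=[CH:3]1.[N:6]#[N:1]`. The step drawn here, read from left to right, is a retro-Diels-Alder loss of dinitrogen from the bicyclic adduct of an azine and an alkene.

What can be read from the drawing alone? C4 and C3 are the two bridgeheads of the bicycle. Three bridges join them: N1 and N6, then N8 and C2, then the methylene and the carbon bearing the methylthio group. C4 also carries the phenyl group. Two bonds break, C4-N1 and N6-C3. N1 and N6 leave as dinitrogen, and N1-N6 rises to a triple bond. In the ring that remains, C4-N8 rises to a double bond, C3-C2 rises to a double bond, and C2-N8 drops to a single bond.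

The forecaster reasoned that the two breaking bonds would differ. The forecaster thought that stretching C4-N1 would build up benzylic, partly radical-like character for the phenyl ring to delocalize. It concluded that C4-N1 should be the more advanced bond at the transition state. The forecaster judged that C3 would find weaker allylic-type stabilization beside its imine carbon, and that N6-C3 should stay shorter. The forecaster pictured N1-N6 only starting to shorten at that point, and it concluded that the transition state should be central. It reasoned that losing dinitrogen would need thermal activation, and that the phenyl group and the conjugation gained in the ring should lower that demand.

Each of these ideas needs a number. What has to be known first is which motion the saddle point carries. The calculation finds a single imaginary frequency of 474i cm-1. Which bonds share in that motion? Of the stretching of the two breaking bonds in the imaginary mode, C4-N1 makes up 46%.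

Next, how long are the two bonds at the start? The path opens with C4-N1 at 1.53 Å at the reactant end of the path and N6-C3 at 1.52 Å. And at the saddle point? The optimised structure has C4-N1 at 1.82 Å at the transition state. The forecast of 2.15 Å for C4-N1 came out 0.33 Å too long. The second bond needs the same check. The same structure has N6-C3 at 1.78 Å. The forecast of 1.95 Å for N6-C3 came out 0.17 Å too long.

A length leaves the bonding itself open, and that has to be asked separately. For this question, bond orders are Wiberg bond orders in the IAO basis and charges are IAO charges, at B3LYP-D3(BJ)/def2-SVP. The saddle point carries a C4-N1 bond order of 0.57 at the transition state and an N6-C3 bond order of 0.62. The nitrogen pair has an N1-N6 bond order of 2.30. In the remaining ring stand a C4-N8 bond order of 1.23, a C3-C2 bond order of 1.20 and a C2-N8 bond order of 1.61.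

How far has each breaking bond come? C4-N1 has made 37% of its change in bond order, and N6-C3 has made 33% of its change in bond order. The two breaking bonds have made 35% of their change in bond order on average. Does either bond run ahead of the other? At the transition state, C4-N1 and N6-C3 are about equally far along, and the calculation gives a synchronicity of 0.95 at the transition state. Do they stay paired along the way? Along the path C4-N1 and N6-C3 change together, and the path runs in one stage. As to the place of the saddle point on the path, the blind forecast that the transition state would be central does not hold: the saddle point is early.

What remains is the energy, and its terms have to be fixed. Here the level is ωB97M-V/def2-TZVP//B3LYP-D3(BJ)/def2-SVP in the gas phase and the energies are given in electronic energy, unless something else is named; a barrier is counted from the reactant at its lowest located minimum. For the step from end to end, the calculation assigns a -39.6 kcal/mol reaction energy in electronic energy between the separate, relaxed molecules of the two sides at ωB97M-V/def2-TZVP//B3LYP-D3(BJ)/def2-SVP in the gas phase. How high is the climb? It comes out as an 8.6 kcal/mol barrier in electronic energy above the reactant at its lowest located minimum at ωB97M-V/def2-TZVP//B3LYP-D3(BJ)/def2-SVP in the gas phase. The blind forecast of 27.0 kcal/mol for the barrier in electronic energy above the reactant at its lowest located minimum at ωB97M-V/def2-TZVP//B3LYP-D3(BJ)/def2-SVP in the gas phase came out 18.4 kcal/mol too high.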